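Question: for the step `CC(=O)[CH:3]=[N+:6]=[N-:1].CS(=O)(=O)[C:5](C)=[CH2:4]>>CC(=O)[C@H:3]1[N:6]=[N:1][C@@:5](C)(S(C)(=O)=O)[CH2:4]1`, which bonds change, and how high is its barrier?

Two bonds have to be made, C3-C4 and N1-C5, and no bond breaks. C3-N6 drops to a single bond, and C4-C5 drops to a single bond. N6-N1 is drawn as a double bond on both sides of the arrow.

In the diazo ketone `CC(=O)[CH:3]=[N+:6]=[N-:1]`, C3 carries one hydrogen and the acetyl group and is joined to N6, which is joined to the end nitrogen N1. As drawn, N6 bears a formal positive charge and N1 a formal negative charge. In the alkene `[CH2:4]=[C:5](C)S(C)(=O)=O`, the double bond runs between C5 and the methylene end C4, and C5 carries a methyl group and the methylsulfonyl group.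

Three ring atoms come from the diazo ketone, C3, N6 and N1, and two from the alkene, C4 and C5. C3 is the carbon that bonds to the methylene end C4, and N1 is the nitrogen that bonds to the substituted carbon C5, so the chain C3, N6, N1 closes onto C4 and C5 and a ring of five atoms results. The product `CC(=O)[C@@H:3]1[CH2:4][C@:5](C)(S(C)(=O)=O)[N:1]=[N:6]1` runs around its ring through C3, N6, N1, C5 and C4. N6 and N1 carry no formal charge there. C3 now holds one hydrogen, the acetyl group, N6 and C4. C5 holds the methyl group, the methylsulfonyl group, N1 and C4, and both carbons are stereocentres as drawn. C4 is a ring methylene joined to both of them, so the acetyl and methylsulfonyl groups stand on ring carbons separated by C4.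

All of this happens in one step, whose saddle point has the acetyl carbonyl group s-trans to the reacting C3-N6 double bond, and at that saddle point the reacting atoms form a ring of five atoms. What does it cost to reach that saddle point?

Each number in a solvent rests on single points at the gas-phase geometries, in electronic energy at B3LYP-D3(BJ)/def2-SVP, and is set against the gas phase; the barrier is counted from the complex of the two partners; up to 0.5 kcal/mol counts as about the same. The calculation gives the step a barrier of 17.0 kcal/mol in the gas phase. Acetonitrile raises the barrier by 1.0 kcal/mol in the conductor-like model and raises it by 0.2 kcal/mol in SMD: the second counts as about the same as in the gas phase. Toluene raises the barrier by 0.5 kcal/mol in the conductor-like model and leaves it unchanged to the tenth of a kcal/mol in SMD: both count as about the same as in the gas phase. In the conductor-like model the barrier comes out about the same in acetonitrile and in toluene: 0.5 kcal/mol apart. Charges are IAO charges.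

The labelled atoms are the diazo carbon C3 with N6 and N1, and the alkene carbons C4 and C5: at them C3-C4 and N1-C5 form, C3-N6 and C4-C5 drop to single bonds, and N6-N1 is drawn double on both sides. At the transition state the labelled atoms bear 0.23 e less charge, signs aside, than at the reactant end of the path. Take 100 steps computed alike whose labelled atoms bear over 0.10 e less charge, signs aside, at the transition state: acetonitrile in the conductor-like model lowers the barrier in 31 of them, leaves it about the same in 36 and raises it in 33; this step is among the 33 with the higher barrier; in SMD acetonitrile leaves this step's barrier about the same.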